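In `N#C[C:7]1=[C:8](C#N)[C@:1]2(c3cccc(F)c3)[CH:6]=[CH:4][C@H:9]1[CH2:10][CH2:2]2>>N#C[c:7]1[c:8](C#N)[c:1](-c2cccc(F)c2)[cH:6][cH:4][cH:9]1.[CH2:10]=[CH2:2]` the bonds that have to be broken are C1-C2 and C9-C10, and no pair of atoms lying apart in the reactant has to be joined. The step drawn here, read from left to right, is a retro-Diels-Alder loss of an alkene from a bicyclooctadiene to an arene. The reactant is a bicyclic molecule with C1 and C9 as its two bridgeheads. Three bridges of two carbons each link these atoms. C8 and C7 make up one bridge and are joined by a double bond; C6 and C4 make up a second and are joined by another double bond; C2 and C10, two methylene carbons joined by a single bond, make up the third. C1 carries a fluorophenyl group, with the fluorine meta to the ring carbon attached to C1, and C9 carries one hydrogen. C7 and C8 each carry a cyano group, and C6 and C4 each carry one hydrogen. The product side holds two molecules. One is ethene, built from the methylene carbons alone, and C10-C2 rises to a double bond. The other is a substituted benzene whose ring is made up of C1, C8, C7, C9, C4 and C6. C8-C7 and C4-C6, drawn double in the reactant, are bonds of that ring; C1-C8, C1-C6, C7-C9 and C9-C4, drawn single in the reactant, are bonds of it likewise. C1 and C9, each bound to four atoms in the reactant, are each bound to three in the arene.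

One set of geometries, optimised at B3LYP-D3(BJ)/def2-SVP, serves both levels; each reaction energy is taken between the separate, relaxed molecules of the two sides; electronic energies in the gas phase are used throughout. From B3LYP/def2-SVP to B3LYP-D3(BJ)/def2-SVP this step's reaction energy goes from -9.3 kcal/mol to -0.4 kcal/mol: a shift of +8.9 kcal/mol. Within the class, over 149 counted steps, shifts run from +7.2 kcal/mol to +9.4 kcal/mol in eight cases of ten, with a median of +8.0 kcal/mol; this step, one of those counted, lies inside that span. As to a further step of the class, the estimate of the reaction energy at B3LYP-D3(BJ)/def2-SVP is the value at B3LYP/def2-SVP plus 8.0 kcal/mol; the margin is 1.4 kcal/mol, that span's farthest reach from its median; the margin is on the shift between the two levels alone, not on how accurate either level is. For this step the rule yields -9.3 kcal/mol plus 8.0 kcal/mol, that is -1.3 kcal/mol, where B3LYP-D3(BJ)/def2-SVP gives -0.4 kcal/mol; 0.9 kcal/mol apart, inside the margin. On the same geometries the more reliable ωB97M-V/def2-TZVP gives this step a reaction energy of +3.5 kcal/mol. Whether the step is uphill or downhill therefore depends on the level.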